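Notes for later. What sits where, straight from the drawing: `COC(=O)[C:5]#[N+:2][S-:4].CO[C:6]1=[CH:7]CCC1=O>>COC(=O)[C:5]1=[N:2][S:4][C@@H:7]2CCC(=O)[C@:6]12OC`. Left molecule: C5 is the carbon of the triple bond to N2, and it carries the methyl ester group as its only other neighbour. N2 has the formal plus charge, and S4, bonded to N2 alone, has the formal minus charge. So the chain of reacting atoms in this molecule runs C5, N2, S4, with carbon at one end and sulfur at the other. Right molecule: a five-membered ring with a ketone in it. C6 and C7 are the two carbons of the ring double bond. C6 carries the methoxy group and sits next to the ketone carbon; C7 carries one hydrogen and sits next to a ring methylene.

Now the right-hand side as drawn. C5-C6 forms and S4-C7 forms. C5-N2 drops to a double bond and C6-C7 drops to a single bond. N2 and S4 end up with no formal charges. C6 keeps its methoxy group and C7 keeps its hydrogen, and both now stand at the ring fusion. In the product a new five-membered ring, holding one nitrogen and one sulfur, is fused to the old ring. As drawn, from left to right, this step is a 1,3-dipolar cycloaddition of a nitrile sulfide to an alkene.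

Things to settle, for when I come back to this. How many stages does the path have? Where does the transition state lie? How high is the climb to it? Where along the stretch does each new bond reach the midpoint of its change? And how far does the last point I look at stand from the product end?

Conventions, so I do not mix them up later. Unless something else is named, an energy here is an electronic energy at B3LYP-D3(BJ)/def2-SVP in the gas phase, and a barrier is counted from the complex of the two partners. By bond order is meant the Wiberg bond order in the IAO basis, by charge the IAO charge.

On the path, the thing to watch is the pair of contacts between the two molecules, C5-C6 at the carbon end of the chain and S4-C7 at the sulfur end. 24% into the stretch of the path in which the bonds change, the electronic energy at B3LYP-D3(BJ)/def2-SVP in the gas phase stands at 13.4 kcal/mol above the complex of the two partners; C5-C6 is 2.50 Å long (bond order 0.12), S4-C7 is 2.60 Å long (0.23).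

Next to look at is the top of the climb. The transition state comes at 39% of the stretch of the path in which the bonds change. Judged by how far the bond changes have come, the transition state is early. The calculation puts the climb at a barrier in electronic energy above the complex of the two partners at B3LYP-D3(BJ)/def2-SVP in the gas phase that comes to 15.2 kcal/mol. Beside it stands a barrier in electronic energy above the complex of the two partners at ωB97M-V/def2-TZVP//B3LYP-D3(BJ)/def2-SVP in the gas phase that comes to 15.6 kcal/mol.

As for the stages, the path has a single stage. Back to the two new bonds, each with its own midpoint on the stretch. C5-C6 reaches half of its change at 60% of the stretch of the path in which the bonds change, and S4-C7 reaches half of its change at 45% of that stretch.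

The other side of the top comes next, with the same pair of contacts to read once more. 98% into the stretch of the path in which the bonds change, the electronic energy at B3LYP-D3(BJ)/def2-SVP in the gas phase stands at 13.2 kcal/mol below the complex of the two partners; C5-C6 is 1.66 Å long (bond order 0.84), S4-C7 is 1.92 Å long (0.93). At 98% of that stretch the path is not yet at its end: the energy there lies 11.6 kcal/mol above the minimum at the product end of the path. The step as a whole comes out with a -24.8 kcal/mol reaction energy in electronic energy between the minima at the two ends of the path at B3LYP-D3(BJ)/def2-SVP in the gas phase. B3LYP-D3(BJ)/def2-SVP puts this step's reaction energy too high: on the same geometries ωB97M-V/def2-TZVP gives -39.0 kcal/mol.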